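In `C[S:5]c1ccoc1.Fc1cc(F)cc([C:4](=[O:6])[O:3][OH:9])c1>>C[S@@:5](c1ccoc1)=[O:9].Fc1cc(F)cc([C:4]([OH:6])=[O:3])c1` the bonds to be made are S5-O9 and H9-O6, and the bonds to be broken are O9-H9 and O9-O3. The step drawn here, read from left to right, is an oxidation of a sulfide or thiophene at sulfur by a peracid. The sulfide partner is a furan: a five-membered ring of four carbons and one oxygen, with two ring double bonds as drawn. One ring carbon carries S5, and that carbon stands one ring atom away from the ring oxygen. S5 is joined by single bonds to this ring carbon and to a methyl group. The peracid partner has a benzene ring with a fluorine on each of the two positions meta to C4. C4 is the carbon of the peracid group, attached directly to the ring; it bears O6 by a double bond and O3 by a single bond. O3 is joined by a single bond to O9, and O9 carries H9. Each oxygen of this group has its own part in the step: O9 passes to S5, O3 stays on C4, and O6 receives H9. The carbon-oxygen bonds at C4 also change in the same step: O3-C4 rises to a double bond, and C4-O6 drops to a single bond. One product is a sulfoxide: S5 now bears O9, drawn as a double bond, beside the methyl group and the furan ring, with a defined configuration at sulfur. The other product is a carboxylic acid, with O6 now bearing the former H9. Both barriers are electronic energies in the gas phase, counted from the separated molecules, on geometries from B3LYP-D3(BJ)/def2-SVP. Between B3LYP/def2-SVP and B3LYP-D3(BJ)/def2-SVP this step's barrier moves by -3.8 kcal/mol: from 6.3 kcal/mol to 2.5 kcal/mol. Among the 56 steps of its class computed alike the median move is -3.8 kcal/mol; between -5.6 kcal/mol and -3.2 kcal/mol lie eight of ten: this step lies inside that span. For a next step of this class computed alike: add the class's median to the barrier at B3LYP/def2-SVP and allow for 1.8 kcal/mol: so near the sum came to the barrier at B3LYP-D3(BJ)/def2-SVP in eight of ten or more of these steps. Tried on this step: 2.5 kcal/mol expected, 2.5 kcal/mol found at B3LYP-D3(BJ)/def2-SVP: off by 0.0 kcal/mol, inside the allowance.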